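The step as drawn is `C[SiH:6](C)[O:8]/[CH:5]=[CH:4]\[C:7](c1cccc(Cl)c1)=[O:3]>>C[SiH:6](C)[O:3]/[C:7](c1cccc(Cl)c1)=[CH:4]\[CH:5]=[O:8]`. The step drawn here, read from left to right, is a 1,5-shift of a silyl group between the two oxygens of a silyl enol ether of a 1,3-dicarbonyl compound. Silicon, Si6, carries two methyl groups and one hydrogen, and in the reactant its fourth bond runs to O8. O8 is joined to C5, a vinylic carbon with one hydrogen, and C5 is double-bonded to C4, which also bears one hydrogen. C4 is joined to C7, a ketone carbon, which bears O3 as its carbonyl oxygen and a meta-chlorophenyl ring as its other substituent. The reacting atoms form a chain that runs O8, C5, C4, C7, O3, with silicon attached at the O8 end and an oxygen free of silicon at the O3 end. The chlorine stands on the ring carbon meta to the attachment at C7, and no atom of the ring takes part in a bond that changes. The two methyl groups and the hydrogen on Si6 also keep their bonds. The O8-Si6 bond breaks and the O3-Si6 bond forms. Along the chain, O3-C7 drops to a single bond, C7-C4 rises to a double bond, C4-C5 drops to a single bond, and C5-O8 rises to a double bond. In the product, O3 bears the silyl group and links it to C7, which now holds the aryl ring as an enol ether carbon, while C5, with its hydrogen and O8, is an aldehyde carbon. On geometries from B3LYP-D3(BJ)/def2-SVP throughout: electronic energies in the gas phase, with barriers from the reactant at its lowest located minimum. This step's barrier reads 8.4 kcal/mol at B3LYP/def2-SVP and 7.6 kcal/mol at B3LYP-D3(BJ)/def2-SVP, a move by -0.8 kcal/mol. The 100 steps of its class computed alike show -0.3 kcal/mol in the median for that change, eight of ten between -0.9 kcal/mol and +0.4 kcal/mol: this step lies inside that span. A small median move, -0.3 kcal/mol: what counts on a next step of this class computed alike is the allowance, 0.7 kcal/mol around the barrier at B3LYP/def2-SVP with the median added: it held in eight of ten or more of these steps. On this step itself 8.4 kcal/mol with the median added gives 8.1 kcal/mol, 0.5 kcal/mol from the 7.6 kcal/mol at B3LYP-D3(BJ)/def2-SVP: within that allowance; taken as it is, the barrier at B3LYP/def2-SVP misses that at B3LYP-D3(BJ)/def2-SVP by 0.8 kcal/mol; this step is itself among the 100 steps counted.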